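`C[C:10](C)=[CH:1][N+](=O)[O-].Clc1ccc([C:9](=[O:2])[O:3][OH:4])cc1>>C[C:10]1(C)[C@H:1]([N+](=O)[O-])[O:4]1.Clc1ccc([C:9]([OH:2])=[O:3])cc1`

`C[C:10](C)=[CH:1][N+](=O)[O-].C1CC1[C:9](=[O:2])[O:3][OH:4]>>C[C:10]1(C)[C@@H:1]([N+](=O)[O-])[O:4]1.C1CC1[C:9]([OH:2])=[O:3]`

Each of the two reactions drawn here, read from left to right, is an epoxidation of an alkene by a peracid (the Prilezhaev reaction).

The single change between the two structures is the group on C9 of the peracid: a 4-chlorophenyl group in the 4-chlorophenyl member, a cyclopropyl group in the cyclopropyl member. The alkene is the same in both reactions: C10 carries two methyl groups and is double-bonded to C1, which carries one hydrogen and a nitro group. In each peracid, C9 is double-bonded to O2 and single-bonded to O3, and O3 is bonded to O4, which carries H4. In both reactions, C10-O4 forms and C1-O4 forms, closing an epoxide ring. O4-O3 breaks and O4-H4 breaks, while H4-O2 forms. C10-C1 drops to a single bond, C9-O2 drops to a single bond, and O3-C9 rises to a double bond. The group that differs stands on C9, an atom that keeps its three neighbours. C9 is next to O2, which acquires a bond to the former H4, and next to O3, which gives up its bond to O4. The alkene carbons lie further off, beyond O4. The products are an epoxide, in which C1 carries the hydrogen and the nitro group and C10 the two methyl groups, and a carboxylic acid, in which C9 still carries its group and the former H4 sits on O2.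

No structure is optimised anew in the solvent model: the geometries are the gas-phase ones; gaps of 1.0 kcal/mol or less are left uncalled; for either member a barrier is the height above the separated molecules; the numbers compared are electronic energies at B3LYP-D3(BJ)/def2-SVP. In the gas phase the barrier is 14.7 kcal/mol for the 4-chlorophenyl member and 16.0 kcal/mol for the cyclopropyl member; the 4-chlorophenyl member's is the lower by 1.3 kcal/mol. The 4-chlorophenyl member's barrier stands at 13.9 kcal/mol and the cyclopropyl member's at 16.2 kcal/mol in a conductor-like polarizable continuum model of acetonitrile; between the two lies a gap of 2.3 kcal/mol, the 4-chlorophenyl member being the lower. Set against the gas phase, the conductor-like model of acetonitrile moves the 4-chlorophenyl member's barrier by -0.8 kcal/mol and the cyclopropyl member's by +0.2 kcal/mol; with its sign, as the cyclopropyl member's barrier less the 4-chlorophenyl member's, the gap reads +1.3 kcal/mol and then +2.3 kcal/mol: a move of 1.0 kcal/mol. Among 539 counted pairs that 397 reactions of the class form, the same change of medium moves a barrier by 1.7 kcal/mol in the median and a pair's gap by 0.5 kcal/mol, sizes without sign; eight of ten gaps move by 1.3 kcal/mol or less; of the 380 pairs whose gap is called in the gas phase, the order in the conductor-like model of acetonitrile is the same in 320, the reverse in 3 and too close to call in 57; the count takes in this pair too. For a further pair of this class, the gap in the conductor-like model of acetonitrile is estimated as the gap in the gas phase, plus or minus 1.3 kcal/mol in eight cases of ten; a barrier by itself moves by 1.7 kcal/mol in the median, at least twice as far as a gap (0.5 kcal/mol); how true the continuum model is lies outside these numbers. Here the gap moves by 1.0 kcal/mol, which is within the allowance of 1.3 kcal/mol; and the order stands: the lower barrier is the 4-chlorophenyl member's in the gas phase and in the conductor-like model of acetonitrile.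

How often such an estimate holds was counted on some computed cases of the class; for further cases it may hold less often.

B3LYP-D3(BJ)/def2-SVP puts the gas-phase barriers too low. On the same geometries ωB97M-V/def2-TZVP gives gas-phase barriers of 25.8 kcal/mol for the 4-chlorophenyl member and 29.3 kcal/mol for the cyclopropyl member, though it may overshoot there.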